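I start with the drawn reactant, `C[C:3](=O)[CH2:2]C=[C:8]=[C:4](C)C`. C3 is the carbonyl carbon of an acetyl group. It carries a methyl group and the oxygen, and it is bonded to the methylene carbon C2. C2 is joined to an allene carbon that bears one hydrogen. Then comes C8, the middle carbon of the allene. Then C4, the end carbon, with two methyl groups on it.

Now the product, `C[C:3](=O)[C:4](C)(C)[C:8]1=C[CH2:2]1`. The acetyl group sits on C4. C4 has four carbon neighbours. C8 is part of a ring of three carbons, and C2 is in that ring too.

I list the changes. C2-C3 breaks. C3-C4 forms. C2-C8 forms. C4-C8 drops to a single bond. At the saddle point the reacting atoms C2, C3, C4 and C8 make a ring of four atoms. I commit to that map and go on.

What would one expect from the structures alone? The forecaster reasoned that C3 cannot reach C4 while it is firmly tied to C2. It expected C2-C3 to stretch before the new bond C3-C4 is made. The forecaster pictured a path in two stages, with cleavage in the opening stage and bond making in the closing one. It expected the product to lie high in energy, since it contains a cyclopropene and a quaternary carbon. The forecaster concluded that the transition state should be late. It also expected the barrier to exceed that of ordinary sigmatropic shifts.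

Now I walk the path. I need conventions. For the energies, the level is B3LYP-D3(BJ)/def2-SVP in the gas phase and the energies are given in electronic energy, unless something else is named; a barrier is counted from the minimum at the reactant end of the path. For the bonds, by bond order is meant the Wiberg bond order in the IAO basis.

I look at the three bonds near the reactant end of the stretch, and at the energy there. In the calculation, 4% into the stretch of the path in which the bonds change, the electronic energy at B3LYP-D3(BJ)/def2-SVP in the gas phase stands at 29.5 kcal/mol above the minimum at the reactant end of the path; C2-C8 is 2.23 Å long (bond order 0.02), C3-C4 is 2.33 Å long (0.09), C2-C3 is 1.67 Å long (0.89).

Next question: where is the top? On the path, the transition state comes at 49% of the stretch of the path in which the bonds change. I check how the two new bonds stand there, and at the transition state, C2-C8 is less advanced than C3-C4. The position of the saddle point: the blind forecast that the transition state would be late does not hold: judged by how far the bond changes have come, the transition state is central.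

How high is the top? The path's own level yields a barrier in electronic energy above the minimum at the reactant end of the path at B3LYP-D3(BJ)/def2-SVP in the gas phase that comes to 78.3 kcal/mol. A single point on the same geometry shows a barrier in electronic energy above the minimum at the reactant end of the path at ωB97M-V/def2-TZVP//B3LYP-D3(BJ)/def2-SVP in the gas phase that comes to 80.0 kcal/mol. Against the first of those numbers, the blind forecast of 58.0 kcal/mol for the barrier in electronic energy above the minimum at the reactant end of the path at B3LYP-D3(BJ)/def2-SVP in the gas phase lies 20.3 kcal/mol under the calculated value.

Now the sequence of the bonds. I take each bond's midpoint in turn. For the acyl carbon's new bond, C3-C4 reaches half of its change at 43% of the stretch of the path in which the bonds change. For the old bond, C2-C3 reaches half of its change at 47% of that stretch. For the ring closure, C2-C8 reaches half of its change at 59% of that stretch. The blind forecast that C2-C3 would change before C3-C4 along the path stays open: the calculation does not settle it.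

What about the number of stages? The forecast that the path would run in two stages does not hold: the path runs in one stage.

I go to the product end. I want the ring bond, the bond at the quaternary carbon, the distance of the parted atoms, and the energy. There, 99% into the stretch of the path in which the bonds change, the electronic energy at B3LYP-D3(BJ)/def2-SVP in the gas phase stands at 42.5 kcal/mol above the minimum at the reactant end of the path; C2-C8 is 1.59 Å long (bond order 0.87), C3-C4 is 1.56 Å long (0.90), C2-C3 is 2.49 Å long (0.05).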